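`c1ccc(C[C@H]2C[C@H:1]3[CH:3]=[CH:4][C@@H:8]2[N:7]=[N:9]3)cc1`

What happens to C1-N9 and N7-C8, and which bonds between the labelled atoms are new, in `c1ccc(C[C@H]2C[C@H:1]3[CH:3]=[CH:4][C@@H:8]2[N:7]=[N:9]3)cc1>>c1ccc(C[C@H]2C[CH:1]=[CH:3][CH:4]=[CH:8]2)cc1.[N:9]#[N:7]`?

The step drawn here, read from left to right, is a retro-Diels-Alder loss of dinitrogen from the bicyclic adduct of an azine and an alkene.

What is the molecule on the left? It is a bicycle whose two bridgeheads, C1 and C8, are joined by three bridges of two atoms each. One bridge is N9 and N7, linked by a double bond. A second is C3 and C4, also linked by a double bond, with C3 bonded to C1 and C4 bonded to C8. The third holds two saturated carbons. Any two of these bridges make up a six-membered ring.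

What sits at the two carbons that hold the nitrogen bridge? C1 carries one hydrogen and a ring methylene group. C8 carries one hydrogen and a ring methine carbon, and that methine carbon bears the benzyl group, a methylene linked to a phenyl ring. Each nitrogen has one carbon and the other nitrogen as its partners. C1 and C8 are both stereocentres on the left.

What stands on the right? There are two separate molecules: dinitrogen, `[N:9]#[N:7]`, made of N9 and N7, and the benzyl-substituted cyclohexadiene `[CH:3]1=[CH:1]C[C@H](Cc2ccccc2)[CH:8]=[CH:4]1`. The ring of the diene is six-membered and all carbon. In it, C1 and C8 are alkene carbons, each with one hydrogen.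

Which bonds change? C1-N9 breaks and N7-C8 breaks. No bond forms between atoms that stand apart on the left. C1-C3 rises to a double bond, C8-C4 rises to a double bond, and C4-C3 drops to a single bond. N9-N7, a double bond on the left, is a triple bond on the right.

One set of geometries, optimised at B3LYP-D3(BJ)/def2-SVP, serves both levels; each reaction energy is taken between the separate, relaxed molecules of the two sides; the energies are electronic, in the gas phase. The reaction energy of this step is -34.2 kcal/mol at B3LYP-D3(BJ)/def2-SVP, -40.1 kcal/mol at B3LYP-D3(BJ)/def2-TZVP, a shift of -5.9 kcal/mol. In this class, with 538 steps counted, shifts run from -6.4 kcal/mol to -5.3 kcal/mol in eight cases of ten, with a median of -5.9 kcal/mol; among those counted, this step lies inside that span. For a further step of this class, the estimate of the reaction energy at B3LYP-D3(BJ)/def2-TZVP is the value at B3LYP-D3(BJ)/def2-SVP less 5.9 kcal/mol; 0.6 kcal/mol is the margin, that span's farthest reach from its median; what the margin covers is the shift's spread among the counted steps, not the error of either level. Worked on this step, -34.2 kcal/mol less 5.9 kcal/mol makes -40.1 kcal/mol: the value at B3LYP-D3(BJ)/def2-TZVP, to the tenth.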